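In `C/[C:3](c1ccc(Br)cc1)=[S+:8]\[O-:6].C[C:1]#[C:2]Br>>C[C@@:3]1(c2ccc(Br)cc2)[S:8][O:6][C:1](C)=[C:2]1Br`, C3 of the sulfine carries a methyl group and a para-bromophenyl group, while the alkyne has a methyl group on C1 and a bromine atom on C2. The step drawn here, read from left to right, is a 1,3-dipolar cycloaddition of a sulfine (a thiocarbonyl oxide) to an alkyne. This sulfine has two forms, and this step starts from the one with the larger group on carbon across from the oxygen; its barrier and reaction energy count from that form alone. The sulfine presents a chain of three atoms: C3 is doubly bonded to S8, S8 carries a formal positive charge, and O6, singly bonded to S8, carries a formal negative charge. The alkyne presents C1 and C2, joined by a triple bond. Two bonds form. C3-C2 joins the sulfine carbon to the alkyne carbon that bears bromine, and O6-C1 joins the oxygen end of the sulfine to the alkyne carbon that bears the methyl group. C3-S8 drops to a single bond, and C2-C1 is a double bond in the product. The product carries no formal charge on S8 or O6. It contains a five-membered ring made up of C3, S8, O6, C1 and C2, in which S8 is bonded to C3 and O6. In this ring, C3 bears four different groups, namely its methyl group, the para-bromophenyl group, S8 and C2, and the product is drawn as a single configuration at that centre. One level serves throughout, B3LYP-D3(BJ)/def2-SVP, and the energies are electronic; the structures are the gas-phase ones throughout, and a solvent model is laid on them in single-point calculations; as its zero a barrier has the separated molecules. For this step the calculation gives a barrier of 10.5 kcal/mol in the gas phase and of 12.3 kcal/mol in a conductor-like polarizable continuum model of toluene; the shift with the change of medium is +1.8 kcal/mol. Looking at all 695 counted steps of this class, eight of ten shifts lie from +0.9 kcal/mol to +2.3 kcal/mol, around a median of +1.7 kcal/mol; this step is one of the counted; it lies within that span. When a further step of the class is taken up, the barrier in the conductor-like model of toluene is estimated as the one in the gas phase plus 1.7 kcal/mol, the margin being 0.8 kcal/mol (so far does the span reach from its median); the margin is as wide as the shift scatters in the class and says nothing of a model's accuracy. On the present step 10.5 kcal/mol plus 1.7 kcal/mol comes out at 12.2 kcal/mol; the barrier computed in the conductor-like model of toluene is 12.3 kcal/mol, and that leaves 0.1 kcal/mol, inside the margin; without the 1.7 kcal/mol of the rule the gap is 1.8 kcal/mol. A basis as small as def2-SVP describes oxidised sulfur poorly. This step's gas-phase barrier is better taken from ωB97M-V/def2-TZVP, which on the same geometries gives 19.9 kcal/mol.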